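Question: how far along its path does the saddle point of this step lie, how does that go with the reaction energy, and does the step go with its class?

As drawn in `C1CC(/[CH:4]=[CH:6]/[CH2:9][B:1]2OCCO2)C1>>C1CC([C@H:4]([CH:6]=[CH2:9])[B:1]2OCCO2)C1`, the boron atom B1 sits on the methylene carbon C9 and carries two oxygen atoms besides. C9 is joined to C6, which bears one hydrogen and stands in the middle of the chain. C6 is joined by the drawn double bond to C4, which bears one hydrogen and the cyclobutyl group. The reacting carbons thus form a chain of three, C4, C6 and C9, with boron at the C9 end and the cyclobutyl group at the C4 end. The double bond is drawn trans, with the cyclobutyl group and C9 on opposite sides of it.

The ester ring has five members: one boron, two oxygen and two carbon atoms. The cyclobutyl ring has four carbon atoms. The reactant is `C(=C\C1CCC1)/CB1OCCO1` and the product is `C=C[C@H](B1OCCO1)C1CCC1`, and the two are isomers.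

As drawn, from left to right, this step is a 1,3-borotropic shift of an allylboron compound.

Reading the labels from left to right, boron moves from one end of the three-carbon chain to the other. B1-C4 forms. B1-C9 breaks. C9-C6 rises to a double bond. C6-C4 drops to a single bond. So one bond forms, one bond breaks, and the double bond of the chain changes place.

In the product, C9 is a methylene end with its two hydrogens, and C6 still bears its one hydrogen, so C6 and C9 make up a vinyl group on C4. C4 now carries four different groups: hydrogen, the cyclobutyl group, B1 and C6. It is drawn as a stereocentre with one defined configuration. The hydrogens stay on their carbons throughout, as the labelled structures show. The two oxygen atoms stay on B1, and the ester ring and the cyclobutyl group pass through the step unchanged as drawn.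

Counted from the minimum at the reactant end of the path, the energies are electronic, at B3LYP-D3(BJ)/def2-SVP in the gas phase; how far a bond has come is measured by the share made of its change in Wiberg bond order from end to end of the path. The step has a barrier of 41.7 kcal/mol and a reaction energy of +2.4 kcal/mol. At the saddle point B1-C4 measures 1.81 Å (bond order 0.52) and B1-C9 measures 1.89 Å (bond order 0.48). At the saddle point the two forming and breaking bonds have come 53% of their way on the mean; its class, 135 steps computed alike, has a median of 54%, with eight of ten from 49% to 59%: this step lies inside that span. These steps split at their median reaction energy, +4.5 kcal/mol: the less uphill half has its saddle points at a median of 52%, the other half at 54%: 2 points apart, the less uphill half the less far along, but step by step the tie is weak (a correlation of +0.49 between reaction energy and progress; under +0.50): in this class the two halves do not part clearly; this step is of the less uphill half. Three classes, computed alike and ordered by their median reaction energies, each with that median and, behind it, the median of how far the bonds have come at its saddle points: 156 steps of the kind a 1,3-dipolar cycloaddition of a nitrile imine to an alkyne: -108.0 kcal/mol, 15%; 97 steps of the kind a ring closure of an N-acyl nitrile imine to a 1,3,4-oxadiazole: -31.8 kcal/mol, 16%; this step's own class, 135 steps: +4.5 kcal/mol, 54%. On a next step of this step's class allow for 5 points to either side of the class's median: eight of ten or more of its steps lie within that. At the more reliable ωB97M-V/def2-TZVP the median reaction energy for the ring closure of an N-acyl nitrile imine to a 1,3,4-oxadiazole would be about -41 kcal/mol in place of -31.8 kcal/mol.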